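The bonds that change are read from `N#C[C:5]1(C#N)[CH2:1][N:2]1c1ccc(Br)cc1>>N#C[C-:5](C#N)[N+:2](c1ccc(Br)cc1)=[CH2:1]`: C5-C1 breaks, and N2-C1 rises to a double bond. The step drawn here, read from left to right, is a ring opening of an aziridine to an azomethine ylide. The reactant holds a three-membered ring of C1, N2 and C5, with one nitrogen and two carbons as its members. C1 is a methylene carbon and carries two hydrogens and no other substituent. C5 carries no hydrogen: its two bonds outside the ring go to two cyano groups, so this ring carbon is quaternary. N2 has three bonds to carbon: two inside the ring, to C1 and C5, and one outside it, to a phenyl ring that bears a bromine atom para to the nitrogen. No atom of the drawn reactant carries a formal charge. Of the three ring bonds, C5-C1 is the one that breaks; C5 and N2 stay joined, and no new bond between atoms forms, so the product is an isomer of the reactant. The two cyano groups, each with its carbon-nitrogen triple bond, and the bromophenyl ring stand unchanged on both sides of the arrow. New in the product is an open chain in place of the three-membered ring: N2-C1 is drawn as a double bond, C1 is a terminal methylene end, N2 bears a formal positive charge, and C5, bonded to N2 and to its two cyano groups, bears a formal negative charge. Counted from the reactant at its lowest located minimum: electronic energies, gas phase, geometries from B3LYP-D3(BJ)/def2-SVP throughout. Between B3LYP-D3(BJ)/def2-SVP and ωB97M-V/def2-TZVP this step's barrier moves by +8.1 kcal/mol: from 24.5 kcal/mol to 32.6 kcal/mol. Among the 57 steps of its class computed alike the median move is +8.1 kcal/mol; between +7.3 kcal/mol and +8.3 kcal/mol lie eight of ten: this step lies inside that span. For a next step of this class computed alike: add the class's median to the barrier at B3LYP-D3(BJ)/def2-SVP and allow for 0.8 kcal/mol: so near the sum came to the barrier at ωB97M-V/def2-TZVP in eight of ten or more of these steps. Held against this step: the sum, 32.6 kcal/mol, lies 0.0 kcal/mol from the barrier at ωB97M-V/def2-TZVP, 32.6 kcal/mol: inside the allowance.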